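`N#C[C:4]1(C#N)[CH2:8][N:3]1c1ccc(-c2ccoc2)cc1`

Two bonds are in question, C4-C8 and N3-C8, in the reaction `N#C[C:4]1(C#N)[CH2:8][N:3]1c1ccc(-c2ccoc2)cc1>>N#C[C-:4](C#N)[N+:3](c1ccc(-c2ccoc2)cc1)=[CH2:8]`. One molecule enters the reaction and one molecule leaves it, with no partner on either side. The reactant is built around a three-membered ring of one nitrogen atom and two carbon atoms. Inside that ring, N3 is bonded to C4 and to C8, and C4 is bonded to C8. C4 bears no hydrogen: besides its two ring bonds it carries two cyano groups. C8 is a methylene carbon with two hydrogens and no other substituent. N3 bears no hydrogen either; its third bond goes to a benzene ring. Para to N3, that benzene ring carries a furan ring, attached through a furan carbon that is not adjacent to the furan oxygen. In the reaction, C4-C8 breaks and the three-membered ring opens. N3-C8 rises to a double bond. No bond forms between atoms that were unconnected in the reactant. The product is an open chain in which N3 links C8 and C4: C8 is now a terminal methylene end, N3 bears a formal positive charge, and C4 bears a formal negative charge.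

The numbers of 49 reactions of our own computing, each, as drawn, a ring opening of an aziridine to an azomethine ylide, stand together on a card (a summary in numbers, counted over reactions of one class) of this reaction's class; they all start from an aziridine-2,2-dicarbonitrile with an aryl or hetaryl group on nitrogen. The setting: electronic energy, ωB97M-V/def2-TZVP//B3LYP-D3(BJ)/def2-SVP, the gas phase; a barrier is measured from the minimum at the reactant end of the path. The card's median barrier is 32.6 kcal/mol, and eight of ten of its barriers lie between 32.1 kcal/mol and 33.5 kcal/mol. For a member left out, the estimate by the others' median lies 0.6 kcal/mol from its calculated barrier on the mean; it comes within two kcal/mol for 98% of the members. The card's estimate for this reaction, made without it, comes to 32.6 kcal/mol. Computed, this reaction's barrier comes to 32.1 kcal/mol. Held against the range that eight in ten of the card's barriers fill, this barrier lies at its lower edge, within 0.1 kcal/mol of that end. The estimate came out 0.5 kcal/mol too high, a miss about as large as the card's mean error of 0.6 kcal/mol. At the saddle point, eight of ten of the card's reactions show C4-C8 at 2.00 Å to 2.02 Å; estimate 2.01 Å, calculation 2.00 Å.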